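What has to be known first is what sits where, and the drawing can settle that. The reaction as drawn is `CC(C)/[N:9]=[C:2](\C)[N-:7][N+:4]#[C:1]C>>CC(C)[n:9]1[c:1](C)[n:4][n:7][c:2]1C`. C1 carries a methyl group, C2 carries a methyl group, and N9 carries an isopropyl group. N4 bears the formal positive charge and N7 the formal negative charge. The atoms run in a chain from C1 through N4, N7 and C2 to N9, so C1 and N9 are its two ends. The product holds these atoms in a five-membered ring, with the isopropyl group still on N9.

As drawn, from left to right, this step is a ring closure of an N-imidoyl nitrile imine to a 4H-1,2,4-triazole.

Which bonds have to change? C1-N9 is the one new bond, and it closes the ring. C2-N9, drawn double in the reactant, drops to a single bond. N7-C2, drawn single in the reactant, rises to a double bond. C1-N4 is drawn triple in the reactant and is a bond of the ring in the product.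

None of that gives a height. The saddle point and the minima on both sides were optimised at B3LYP-D3(BJ)/def2-SVP, and every other level used here is a single point on those geometries. So two questions stay open. How high is the barrier to this closure? And how much does that number depend on the level at which it is read, here ωB97X-D/6-311+G(d,p) and ωB97X-D/def2-TZVP?

The convention needs stating before any number is trusted: energies are given in electronic energy at B3LYP-D3(BJ)/def2-SVP in the gas phase, unless something else is named, and a barrier is counted from the reactant at its lowest located minimum. A sceptic asks about the shifts before the barriers. Set against B3LYP-D3(BJ)/def2-SVP, ωB97X-D/6-311+G(d,p)//B3LYP-D3(BJ)/def2-SVP moves the barrier, counted from the reactant at its lowest located minimum, by 0.6 kcal/mol, which counts as about the same, both in electronic energy in the gas phase. The same question goes to the other single-point level. Set against B3LYP-D3(BJ)/def2-SVP, ωB97X-D/def2-TZVP//B3LYP-D3(BJ)/def2-SVP moves the barrier, counted from the reactant at its lowest located minimum, by 0.1 kcal/mol, which counts as about the same, both in electronic energy in the gas phase.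

What, then, are the barriers themselves? With the saddle point and the minima on both sides kept as optimised at B3LYP-D3(BJ)/def2-SVP, the barrier in electronic energy above the reactant at its lowest located minimum in the gas phase comes to 4.6 kcal/mol at B3LYP-D3(BJ)/def2-SVP, 4.0 kcal/mol at ωB97X-D/6-311+G(d,p) and 4.5 kcal/mol at ωB97X-D/def2-TZVP.

One more quantity has to be asked for: how much energy separates the two ends of the step? The calculation gives a reaction energy of -55.8 kcal/mol in electronic energy between the separate, relaxed molecules of the two sides at B3LYP-D3(BJ)/def2-SVP in the gas phase. Beside it stands a reaction energy of -62.1 kcal/mol in electronic energy between the separate, relaxed molecules of the two sides at ωB97X-D/6-311+G(d,p)//B3LYP-D3(BJ)/def2-SVP in the gas phase. Next comes a reaction energy of -61.5 kcal/mol in electronic energy between the separate, relaxed molecules of the two sides at ωB97X-D/def2-TZVP//B3LYP-D3(BJ)/def2-SVP in the gas phase.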